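Nothing here is taken on trust, so begin with the drawing. The step as drawn is `C[N-:5][N+:6]#[C:9]c1ccc([N+](=O)[O-])cc1.FC(F)(F)[C:1]#[N:4]>>C[n:5]1[n:6][c:9](-c2ccc([N+](=O)[O-])cc2)[n:4][c:1]1C(F)(F)F`. In the left-hand species a methyl group sits on N5, which bears the formal negative charge. N6, next to it, bears the formal positive charge and is joined by a triple bond to C9. C9 carries a benzene ring with a nitro group. In the other partner a trifluoromethyl group sits on C1, and C1 is joined to N4 by a triple bond.

As drawn, from left to right, this step is a 1,3-dipolar cycloaddition of a nitrile imine to a cyano group.

Two bonds form, C9-N4 and N5-C1. C9-N6 and N4-C1, both drawn triple on the left, stand inside the ring on the right. The product holds a five-membered ring of three nitrogen atoms and two carbon atoms. The chain N5, N6, C9 supplies three ring atoms, and C1 and N4 supply the other two. In that ring the methyl group stays on N5, the trifluoromethyl group on C1 and the nitro-bearing benzene ring on C9; N6 and N4 carry no substituent. The drawing stops there; it carries no energy and no distance.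

Before any number is trusted, its terms must be plain: here the level is B3LYP-D3(BJ)/def2-SVP in the gas phase, energies are told in electronic energy and a barrier is measured from the complex of the two partners, save where something else is named. Bond orders are Wiberg bond orders in the IAO basis.

How far apart do C9 and N4 stand on the climb, and N5 and C1? Once 25% of the stretch of the path in which the bonds change lies behind, the electronic energy at B3LYP-D3(BJ)/def2-SVP in the gas phase has come to 5.1 kcal/mol above the complex of the two partners; C9-N4 measures 2.39 Å (bond order 0.15), N5-C1 measures 2.19 Å (0.22). Where does the transition state lie? The transition state is reached at 29% of the stretch of the path in which the bonds change. How high does it stand? The computed path carries a barrier of 5.2 kcal/mol in electronic energy above the complex of the two partners at B3LYP-D3(BJ)/def2-SVP in the gas phase. Beside it stands a barrier of 6.1 kcal/mol in electronic energy above the complex of the two partners at ωB97M-V/def2-TZVP//B3LYP-D3(BJ)/def2-SVP in the gas phase. And how far have the bond changes come at that saddle point? Judged by how far the bond changes have come at the transition state, 15% on average (under 40% early, over 60% late), the transition state is early; the per cent of the stretch says where it lies on the way, which is another measure. Along the path the bonds change in one stage.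

On the other side of the barrier, what do C9-N4 and N5-C1 measure, and what bond orders do they carry? Once 97% of the stretch of the path in which the bonds change lies behind, the electronic energy at B3LYP-D3(BJ)/def2-SVP in the gas phase has come to 62.0 kcal/mol below the complex of the two partners; C9-N4 measures 1.48 Å (bond order 1.18), N5-C1 measures 1.42 Å (1.19). From the point at 97% of that stretch the energy has 23.9 kcal/mol yet to fall to the minimum at the product end of the path. The whole step carries a reaction energy of -85.9 kcal/mol in electronic energy between the minima at the two ends of the path at B3LYP-D3(BJ)/def2-SVP in the gas phase.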